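The question is how high the barrier of the step `[CH:8]#[N+:7][CH2-:9].CC(C)(C)O/[CH:3]=[CH:5]\C>>CC(C)(C)O[C@@H:3]1[CH:8]=[N:7][CH2:9][C@@H:5]1C` is, and how that number changes with the kind of energy and the level of theory.

C3 bears the tert-butoxy group through its oxygen, and C5 bears a methyl group. In the ylide, N7 stands between C8, which carries one hydrogen, and the methylene end C9. The new bonds are C8-C3 and C9-C5, and C3-C5 drops to a single bond while N7-C8 drops from a triple to a double bond. The product is a five-membered ring.

As drawn, from left to right, this step is a 1,3-dipolar cycloaddition of a nitrile ylide to an alkene.

The forecaster reasoned that the ylide would react chiefly through its own filled frontier orbital. It reasoned that the tert-butoxy group would make the alkene electron-rich as well, so the orbital match should be poorer than with an acceptor-bearing alkene. The barrier was therefore expected to sit above what such ylides show with activated partners. The forecaster thought that pairing C9 with C5 and C8 with C3 would match like with like and would add to the barrier, but this probably mistakes C9 for the nucleophilic end, which in such an ylide is usually C8. The forecaster reasoned that two pi bonds and a high-energy dipole would give way to two new sigma bonds, and it expected a strongly exothermic step.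

Energies are given in electronic energy at ωB97M-V/def2-TZVP//B3LYP-D3(BJ)/def2-SVP in the gas phase and a barrier is counted from the separated molecules, unless something else is named. The calculation gives an 11.7 kcal/mol barrier in electronic energy above the separated molecules at ωB97M-V/def2-TZVP//B3LYP-D3(BJ)/def2-SVP in the gas phase. The blind forecast of 12.0 kcal/mol for the barrier in electronic energy above the separated molecules at ωB97M-V/def2-TZVP//B3LYP-D3(BJ)/def2-SVP in the gas phase lies 0.3 kcal/mol over the calculated value and counts as a hit.

The same saddle point carries other numbers once the energy itself is redefined. The first correction leads to a 13.3 kcal/mol barrier in electronic energy with zero-point energy above the separated molecules at ωB97M-V/def2-TZVP//B3LYP-D3(BJ)/def2-SVP in the gas phase. The next one leads to a 12.5 kcal/mol barrier in enthalpy above the separated molecules at ωB97M-V/def2-TZVP//B3LYP-D3(BJ)/def2-SVP in the gas phase. The free energy of activation is the free energy of the saddle point minus that of the starting molecules, and it is the quantity that enters a rate constant. It comes out as a 25.7 kcal/mol barrier in free energy (harmonic, 1 atm) above the separated molecules at ωB97M-V/def2-TZVP//B3LYP-D3(BJ)/def2-SVP in the gas phase. A different handling of the vibrations yields a 25.9 kcal/mol barrier in free energy (low modes after Grimme, 1 atm) above the separated molecules at ωB97M-V/def2-TZVP//B3LYP-D3(BJ)/def2-SVP in the gas phase. Moving the standard state yields a 23.8 kcal/mol barrier in free energy (harmonic, 1 M) above the separated molecules at ωB97M-V/def2-TZVP//B3LYP-D3(BJ)/def2-SVP in the gas phase. With both changes in place, the step shows a 24.0 kcal/mol barrier in free energy (low modes after Grimme, 1 M) above the separated molecules at ωB97M-V/def2-TZVP//B3LYP-D3(BJ)/def2-SVP in the gas phase.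

The method can be varied as well, with the structures kept. Side by side, on the geometries optimised at B3LYP-D3(BJ)/def2-SVP, the saddle point's and those of the minima on both sides, the barrier in electronic energy above the separated molecules in the gas phase comes to 8.7 kcal/mol at B3LYP-D3(BJ)/def2-SVP, 7.0 kcal/mol at B3LYP-D3(BJ)/6-31G(d), 9.2 kcal/mol at PBE0-D3(BJ)/def2-TZVP, 11.2 kcal/mol at ωB97X-D/def2-SVP and 11.7 kcal/mol at ωB97M-V/def2-TZVP. Taking the levels in turn against that of the geometry, from B3LYP-D3(BJ)/def2-SVP to B3LYP-D3(BJ)/6-31G(d)//B3LYP-D3(BJ)/def2-SVP the barrier, counted from the separated molecules, falls by 1.7 kcal/mol; both barriers are in electronic energy in the gas phase. Next, from B3LYP-D3(BJ)/def2-SVP to PBE0-D3(BJ)/def2-TZVP//B3LYP-D3(BJ)/def2-SVP the barrier, counted from the separated molecules, moves by 0.5 kcal/mol: the two values count as about the same; both barriers are in electronic energy in the gas phase. Then, from B3LYP-D3(BJ)/def2-SVP to ωB97X-D/def2-SVP//B3LYP-D3(BJ)/def2-SVP the barrier, counted from the separated molecules, rises by 2.5 kcal/mol; both barriers are in electronic energy in the gas phase.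

What remains is where the step leads. The path ends with a reaction energy of -67.2 kcal/mol in electronic energy between the minima at the two ends of the path at ωB97M-V/def2-TZVP//B3LYP-D3(BJ)/def2-SVP in the gas phase. The geometry's own level has a reaction energy of -59.2 kcal/mol in electronic energy between the minima at the two ends of the path at B3LYP-D3(BJ)/def2-SVP in the gas phase. The calculation also finds a reaction energy of -72.2 kcal/mol in electronic energy between the separate, relaxed molecules of the two sides at ωB97M-V/def2-TZVP//B3LYP-D3(BJ)/def2-SVP in the gas phase. The blind forecast of -62.0 kcal/mol for the reaction energy in electronic energy between the separate, relaxed molecules of the two sides at ωB97M-V/def2-TZVP//B3LYP-D3(BJ)/def2-SVP in the gas phase lies 10.2 kcal/mol over the calculated value.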